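Exam question: follow the step `CC(=O)/[CH:7]=[N+:4](/C)[O-:1].O=C1OC[CH:8]=[CH:5]1>>CC(=O)[C@@H:7]1[N:4](C)[O:1][C@@H:5]2C(=O)OC[C@H:8]12` from its reactant end to its product end, and state where its transition state lies, how high it stands and how far the forming bonds have come there.

In `CC(=O)/[CH:7]=[N+:4](/C)[O-:1]`, C7 carries an acetyl group and one hydrogen and is doubly bonded to N4. N4 carries a methyl group and the positive charge, and O1, singly bonded to N4, carries the negative charge. In `O=C1OC[CH:8]=[CH:5]1`, C8 and C5 are the two carbons of a double bond inside a five-membered ring. C5 stands next to the carbonyl carbon of that ring, and C8 stands next to its methylene carbon, with the ring oxygen between the methylene carbon and the carbonyl carbon.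

Two bonds form, C7-C8 and O1-C5, and the atoms C7, N4, O1, C5 and C8 close a new ring of five. C7-N4 drops to a single bond, and C8-C5 drops to a single bond. The old ring stays, with C5 and C8 shared by both rings.

As drawn, from left to right, this step is a 1,3-dipolar cycloaddition of a nitrone to an alkene.

The transition state on this path is exo, with the rest of the ring that holds C8 and C5 pointing away from N4. It is also s-trans at the carbonyl group on C7.

The structures leave three things open: where the transition state lies on the path, how high it stands, and how far the forming bonds have come there. The level is B3LYP-D3(BJ)/def2-SVP in the gas phase, the energies are given in electronic energy and a barrier is counted from the complex of the two partners, unless something else is named. The bond orders are of Wiberg's kind, in the IAO basis.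

The atoms to watch are C7 with C8 and O1 with C5. In the calculation, the point at 24% of the stretch of the path in which the bonds change has an electronic energy at B3LYP-D3(BJ)/def2-SVP in the gas phase of 10.7 kcal/mol above the complex of the two partners, with 2.49 Å for C7-C8 (bond order 0.13), 2.32 Å for O1-C5 (0.13).

Where does the transition state lie? The transition state lies at 54% of the stretch of the path in which the bonds change.

How high does it stand? The path has a 17.1 kcal/mol barrier at B3LYP-D3(BJ)/def2-SVP in the gas phase, in electronic energy, above the complex of the two partners. Beside it stands a 19.8 kcal/mol barrier at ωB97M-V/def2-TZVP//B3LYP-D3(BJ)/def2-SVP in the gas phase, in electronic energy, above the complex of the two partners.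

How far have the forming bonds C7-C8 and O1-C5 come at the transition state? At the transition state the two forming bonds stand, on average, at 44% of their change in bond order; under 40% counts as early and over 60% as late, so it is central; the per cent of the stretch measures something else, the place on the way. Along the path the bonds change in one stage.

Beyond the transition state, look again at C7 with C8 and at O1 with C5. The point at 76% of the stretch of the path in which the bonds change has an electronic energy at B3LYP-D3(BJ)/def2-SVP in the gas phase of 9.3 kcal/mol above the complex of the two partners, with 1.82 Å for C7-C8 (bond order 0.75), 1.83 Å for O1-C5 (0.66). At 76% of that stretch the path is not yet at its end: the energy there lies 22.3 kcal/mol above the minimum at the product end of the path. The step as a whole has a -13.0 kcal/mol reaction energy at B3LYP-D3(BJ)/def2-SVP in the gas phase, in electronic energy, between the minima at the two ends of the path.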